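Six atoms make up the ring at the saddle point of this step, `C=C(O[C:1](C)=[O:2])[CH:5](C)[OH:8]>>C=C(O[CH:1](C)[OH:2])[C:5](C)=[O:8]`: C1, O2, H8, O8, C5 and H5. The steps of one class all share one pattern of changing bonds between the same elements; in this step a carbon-hydrogen bond forms, a hydrogen-oxygen bond forms, a carbon-hydrogen bond breaks, a hydrogen-oxygen bond breaks, a carbon-oxygen single bond becomes a double bond and a carbon-oxygen double bond becomes a single bond; the members are steps that start from one molecule, taken from two public data sets and computed anew. For the class it counts which bonds change and which of them share an atom, nothing else in the molecule; no member has more than 10 non-hydrogen atoms.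

The reactant `C=C(O[C:1](C)=[O:2])[CH:5](C)[OH:8]` is one open-chain molecule built around a carbon-carbon double bond. One end of that double bond is a terminal methylene group. The other end is an unlabelled carbon with two substituents: an ester oxygen and C5. The ester oxygen belongs to an acetate group, whose carbonyl carbon C1 bears a methyl group and the carbonyl oxygen O2. C5 is a secondary alcohol carbon: it bears a methyl group, the hydrogen H5 and the hydroxyl oxygen O8, and O8 carries H8. Two hydrogens change partners in the same step. C5-H5 breaks and C1-H5 forms, which hands H5 from the alcohol carbon to the carbonyl carbon. O8-H8 breaks and O2-H8 forms, which hands H8 from the hydroxyl oxygen to the carbonyl oxygen. C5-O8 rises to a double bond and C1-O2 drops to a single bond. The product `C=C(O[CH:1](C)[OH:2])[C:5](C)=[O:8]` has a new ketone at C5, which now bears only its methyl group, O8 and the alkene carbon. C1 is a new hemiacetal carbon, bearing the former H5, its methyl group, the ester oxygen and the hydroxyl group of O2 and the former H8.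

The two barriers told here count from the minimum at the reactant end of the path; in this class one molecule passes through the saddle point; all at B3LYP-D3(BJ)/def2-SVP, geometries and harmonic frequencies too, as an ideal gas at 298.15 K and 1 atm. Zero-point energy, thermal enthalpy and entropy all change on the way up; the first two changes, and minus the temperature times the third, make the electronic barrier a free energy of activation. This step's barrier is 46.1 kcal/mol in electronic energy and 43.3 kcal/mol in free energy: a correction of -2.8 kcal/mol. In the 76 steps counted for this class the median correction is -3.2 kcal/mol, four in five from -4.3 kcal/mol to -2.5 kcal/mol; this step's correction lies inside that range. The rule to carry over: electronic barrier less 3.2 kcal/mol gives the barrier in free energy, within 1.1 kcal/mol for at least four in five counted steps. The rule's answer for this step is 42.9 kcal/mol, the calculated barrier 43.3 kcal/mol; they part by 0.4 kcal/mol: inside the margin.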